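Look at what the forecaster had in front of it: the structures, the two bonds that change, the level and the medium. It saw no number from the calculation. You can start from the same place, with the reaction as drawn: `C(CC[CH2:5][Br:9])[N:7](CCCNC1=NCCN1)CCCNC1NCCN=1>>[Br-:9].C1(NCCC[N+:7]2(CCCNC3NCCN=3)[CH2:5]CCC2)=NCCN1`. This is a cyclisation in which an amine drives out bromide from its own chain. Read the drawing with care. C5-N7 forms and Br9-C5 breaks. N7 carries two identical three-carbon chains, and each of them ends in a cyclic group rich in nitrogen. The product holds a five-membered ring with a positive charge on its nitrogen, and bromide appears as the anion.

What should the barrier be? The forecaster reasoned that charge separation in the gas phase would be costly, because a neutral molecule would have to develop an ammonium centre and a bromide ion. It thought the two flexible arms could fold around the departing bromide. It reasoned that the polarised nitrogen-hydrogen groups of their cyclic guanidine units would reach that bromide through weak contacts. That help should grow with the charge on bromide, so it should favour the transition state over the reactant. The forecaster judged the tertiary amine a good nucleophile as well. The forecaster concluded that the barrier would be lower than in an unassisted gas-phase case.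

And the geometry? The forecaster expected a late transition state in the gas phase, with Br9-C5 greatly stretched. It reasoned that C5-N7 would stay longer than its final value, since the contacts to bromide would let the leaving group depart with less help from the nucleophile.

Now to the numbers. The source of energies and geometries is the neural network potential OrbMol v2. Barriers count from the path's first minimum, in gas-phase free energy (low modes treated after Grimme, 1 atm and 298 K).

How high is the climb? The computation returns a 24.8 kcal/mol barrier. The blind guess of 18.0 kcal/mol for the barrier was 6.8 kcal/mol too low. The step also comes with a reaction energy that comes to 2.1 kcal/mol between the path's two minima, where the products remain together as an ion pair. A single initial conformer stands behind the barrier.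

Turn now to the bonds, where the Wiberg bond orders stem from GFN2-xTB. Which one do you look at next? Take the bond that breaks. The reactant shows Br9-C5 at 1.95 Å at the start of the path. The saddle point shows Br9-C5 with a bond order of 0.53 at the saddle and Br9-C5 measuring 2.53 Å at the saddle point. The forecast of 2.60 Å for Br9-C5 was 0.07 Å too long.

And the bond that forms? The product shows C5-N7 at 1.54 Å at the end of the path. The transition state shows C5-N7 with a bond order of 0.35 at the saddle point and C5-N7 measuring 2.02 Å in the transition structure. The guess of 2.05 Å for C5-N7 came out 0.03 Å too long. The potential imitates ωB97M-V/def2-TZVPD. The reaction energy is uphill only because nothing solvates the ions in the gas phase: in a polar solvent such a ring closure runs downhill, to the ammonium salt.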